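Here is the catalytic step I want you to look at, starting from the bonds that change: `Clc1ccc([C:5](COc2cccnc2)=[O:4])cn1.[IrH+:6]<-1<-2<-3<-4<-5([N:3](S(=O)(c6ccc(cc6)C)=O)CC[NH2:1]1)<-[c-]1([c]2([c]3(C)[c]5(C)[c]41C)C)C>>Clc1ccc([C@H:5](COc2cccnc2)[OH:4])cn1.[Ir+:6]<-1<-2<-3<-45([NH:1]CC[N:3]5S(=O)(c5ccc(C)cc5)=O)<-[c]5([c-]1([c]4([c]2(C)[c]53C)C)C)C`. In the drawing C5-H6 and O4-H1 form while Ir6-H6 and N1-H1 break. As drawn, the step is a transfer of two hydrogens, one from iridium and one from nitrogen, to a carbonyl group. Arrows mark atoms through which ligands lend electrons to the metal, and neighbouring carbons with arrows are held side-on as one unit. The neural network potential OrbMol v2 supplied structures and energies. In the starting complex Ir6 holds pentamethylcyclopentadienyl and a tosylated ethylenediamine. Ir6 also holds H6, N1 holds H1, and N3 carries the sulfonyl group. With Ir6, the ethane bridge between N1 and N3 closes a five-membered ring. The whole is neutral, as the charges drawn on the metal and on its ring cancel. The other partner is a ketone, with C5 double-bonded to O4. C5 carries a chloropyridine ring on one side and, on the other, a methylene group tied through an ether oxygen to a pyridine ring. On the product side C5 is a drawn stereocentre holding O4 and the former H6, and O4 holds the former H1, while Ir6 keeps N1 and N3.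

The drawing leaves several things open. Do the drawn molecules sit apart or together? How does the aromatic ring on C5 sit against the ring ligand of Ir6? How far have H6 and H1 travelled at the top? What does the climb cost?

Take the arrangement first. At the start and at the end the two drawn molecules make up a single complex. In the arrangement computed, the aromatic ring on C5 points away from the ring ligand of Ir6.

Now follow H6. Ir6-H6 is 1.59 Å at the outset and 1.90 Å at the top. At the top C5-H6 is 1.25 Å, at the finish 1.10 Å.

Then follow H1. At the outset N1-H1 is 1.02 Å, at the top 1.11 Å. The angle N1-H1-O4 is 165° at the top. At the saddle point the hydride lies nearer to carbon than to the metal but still bridges both, and the proton is on the move. The saddle-point length of O4-H1 is left out, as the method fixes it less well. At the finish O4-H1 comes to 0.98 Å.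

Look next at the carbonyl group and the metal. O4-C5 goes from 1.22 Å through 1.31 Å at the top to 1.41 Å. Ir6-N1 is 2.15 Å at the outset, 2.11 Å at the top and 1.98 Å at the finish. Ir6-N3 passes from 2.12 Å at the outset to 2.08 Å at the top and to 2.02 Å at the finish.

That leaves the energies. OrbMol v2 imitates ωB97M-V/def2-TZVPD; a small network taught at that level on similar steps corrected the electronic energies. The electronic energies include no zero-point energy, and a hydrogen moves in this step. Gas-phase electronic energy is meant, measured from the starting minimum. The step takes a climb of 14.7 kcal/mol to the saddle point. The start is one located arrangement of the partners, in one conformer, which need not be the lowest. Counted from the start, the final form is 2.5 kcal/mol lower. Reversing the step takes an activation barrier of 17.2 kcal/mol for the way back.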